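The reactant `CN(C)C(=O)[C:5]1(C)[NH:4][O:1]1` holds a ring of three atoms: the carbon C5, the oxygen O1 and the nitrogen N4. C5 carries a methyl group and the carbonyl carbon of a dimethylamide group, and N4 carries one hydrogen. In the product `C/[C:5]([NH+:4]=[O:1])=C(\[O-])N(C)C` the ring is open. C5 and N4 are still joined, N4 and O1 are still joined, and the drawn formal charges are a plus on N4 and a minus on the oxygen of the former amide carbonyl. With labels the step is written `CN(C)C(=O)[C:5]1(C)[O:1][NH:4]1>>CN(C)/C([O-])=[C:5](/C)[NH+:4]=[O:1]`. Only one bond is lost as drawn: C5-O1 breaks.

From the structures, the forecaster reasoned that the electron pair of the stretching bond would move onto the oxygen while the nitrogen lone pair pushes toward the carbon. It reasoned that opening the small ring and gaining a conjugated chain from the amide oxygen to O1 would push the step forward. Against this, the forecaster thought that charge would have to be separated without a medium to help, and that a sigma bond would have to be cut without a leaving group. The conjugating substituent on C5 was expected to ease the climb somewhat. For the saddle point the forecaster pictured a stretched carbon-oxygen bond with the substituents partway through their turn, and it therefore expected a place midway along the path. The forecaster argued that the electronic reorganisation would go along with the one breaking bond continuously, so the path should pass a single saddle point with no hidden intermediate.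

Two conventions come ahead of the numbers: energies are given in electronic energy at B3LYP-D3(BJ)/def2-SVP in the gas phase, unless something else is named, and a barrier is counted from the minimum at the reactant end of the path. Further, the charges are IAO charges and the bond orders are of Wiberg's kind, in the IAO basis.

The quantity to watch along the path is the distance between C5 and O1, with its bond order and the energy paid for it. In the opening part of the stretch, 26% into the stretch of the path in which the bonds change, the electronic energy at B3LYP-D3(BJ)/def2-SVP in the gas phase stands at 18.0 kcal/mol above the minimum at the reactant end of the path; C5-O1 is 1.59 Å long (bond order 0.83). The next place to look is the far end of the stretch, where the ring carbon and the oxygen stand apart: 98% into that stretch the energy stands at 39.0 kcal/mol; C5-O1 is 2.00 Å long (bond order 0.40).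

Where on this path is the saddle point? The transition state lies at 95% of the stretch of the path in which the bonds change. On its position, the blind forecast that the transition state would be central does not hold: judged by how far the bond changes have come, the transition state is late. As for the course of the bond changes, the forecast that the path would run in one stage holds: along the path the bonds change in one stage.

How high is the climb? The path's own top corresponds to a 39.0 kcal/mol barrier in electronic energy above the minimum at the reactant end of the path at B3LYP-D3(BJ)/def2-SVP in the gas phase. A single-point energy on the same geometries yields a 43.1 kcal/mol barrier in electronic energy above the minimum at the reactant end of the path at ωB97M-V/def2-TZVP//B3LYP-D3(BJ)/def2-SVP in the gas phase. The blind forecast of 28.0 kcal/mol for the barrier in electronic energy above the minimum at the reactant end of the path at B3LYP-D3(BJ)/def2-SVP in the gas phase was 11.0 kcal/mol too low.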